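`FC(F)(F)O/[CH:9]=[CH:1]\[CH2:3][N:8]=[N+:2]=[N-:4]`

Start with the bonds you have to make and break, N4-C9 and N8-C3, and read them off this reaction: `FC(F)(F)O/[CH:9]=[CH:1]\[CH2:3][N:8]=[N+:2]=[N-:4]>>FC(F)(F)O[C@H:9]([N:4]=[N+:2]=[N-:8])[CH:1]=[CH2:3]`. As drawn, from left to right, this step is a [3,3]-sigmatropic shift of an allylic azide (Winstein rearrangement).

What is the reactant? It is an open chain of three carbons, with C9 and C1 joined by a double bond and C3 a methylene carbon. C9 carries one hydrogen and the oxygen of a trifluoromethoxy group. C3 carries the azide group through N8, and the azide chain is N8, N2, N4, with N4 as its terminal nitrogen. What is the product? It is an azide too, on the same three carbons. N4-C9 forms, joining the terminal nitrogen of the reactant's azide to the carbon that bears the oxygen. N8-C3 breaks, and N8 becomes the terminal nitrogen of the new azide. What happens to the carbon chain? C1-C9 drops to a single bond and C3-C1 rises to a double bond, leaving C3 as a methylene end. Where does that leave C9? It holds four different partners, namely hydrogen, the oxygen, N4 and C1, and it is drawn as a stereocentre with one definite configuration.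

The geometries are those optimised in the gas phase, and a solvent model enters by single-point energies on them; the zero of every barrier is the reactant at its lowest located minimum; barriers are told in electronic energy, at B3LYP-D3(BJ)/def2-SVP. The barrier of this step is 26.3 kcal/mol in the gas phase, 25.7 kcal/mol in a conductor-like polarizable continuum model of toluene: a change of -0.6 kcal/mol. In the class as counted, 140 steps, the shift of the barrier has -0.9 kcal/mol as its median and -1.4 kcal/mol to -0.4 kcal/mol as the span of eight in ten; this step belongs to those counted and lies within that span. If a further step of this class is in question, take 0.9 kcal/mol off its barrier in the gas phase to estimate the one in the conductor-like model of toluene; the margin on that is 0.5 kcal/mol, the farthest that the span runs from its median; the margin tells how well the one medium's barrier can stand in for the other's, nothing on the continuum model's accuracy; more than half of the median shift is margin here (0.5 kcal/mol of 0.9 kcal/mol): the direction carries to a further step, the size much less so. For the step at hand, 26.3 kcal/mol less 0.9 kcal/mol gives 25.4 kcal/mol; in the conductor-like model of toluene the calculation finds 25.7 kcal/mol; the two lie 0.3 kcal/mol apart, inside the margin; the barrier in the gas phase, left as it is, lies 0.6 kcal/mol from the value computed in the conductor-like model of toluene.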